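How far along its path does the saddle point of this step lie, and does the step go with the others of its class?

Let us begin with the groups on and next to the reacting atoms, and here is the step as drawn: `CC(=O)[C@H]1[C@H](N(C)C)[C@@H:7]2[CH:4]=[CH:2][C@H:9]1[C:8](=O)[O:1]2>>O=[C:8]=[O:1].CC(=O)[C@H]1[C@H](N(C)C)[CH:7]=[CH:4][CH:2]=[CH:9]1`. The step drawn here, read from left to right, is a retro-Diels-Alder loss of carbon dioxide from the bicyclic adduct of a 2-pyrone and an alkene.

Take the reactant atom by atom. C7 bears one hydrogen and is bonded to O1, to C4 and to a ring carbon that carries the dimethylamino group. C9 also bears one hydrogen and is bonded to C8, to C2 and to a ring carbon that carries the acetyl group. Those two substituted carbons are bonded to each other. The dimethylamino group therefore stands next to C7, and the acetyl group stands next to C9. C8 carries a carbonyl oxygen, is bonded to O1 and bears no hydrogen. C2 and C4 each bear one hydrogen and share the double bond of the reactant.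

Now trace what links C7 and C9. Three bridges join them, each of two atoms: O1 and C8, then C4 and C2, then the two substituted carbons. The carbon ring of the adduct has six atoms as drawn.

Two bonds break, C9-C8 and C7-O1, and both go in the same step. One is a carbon-carbon bond and the other a carbon-oxygen bond. Once both are gone, C8 leaves with O1 and its carbonyl oxygen as carbon dioxide, and O1-C8 rises to a double bond. In the part that stays, C9-C2 rises to a double bond, C4-C7 rises to a double bond, and C2-C4 drops to a single bond.

The organic product is a ring of six carbons. Its two double bonds, C9-C2 and C4-C7, are linked through C2-C4. The acetyl and dimethylamino groups stay on their own ring carbons as drawn, and those carbons are still bonded to each other. The dimethylamino group now stands next to C7 and the acetyl group next to C9, and each of these two atoms bears one hydrogen in the product as in the reactant.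

A bond's progress is the share made of its change in Wiberg bond order from end to end of the path; the energies, electronic, in the gas phase, at B3LYP-D3(BJ)/def2-SVP, count from the minimum at the reactant end of the path. The barrier comes to 32.5 kcal/mol, the reaction energy to -7.8 kcal/mol. At the saddle point C9-C8 measures 1.80 Å (bond order 0.58) and C7-O1 measures 2.21 Å (bond order 0.25). 55%: so far, on the mean, the two breaking bonds have come at the saddle point; over 246 steps of the class, computed alike, the median is 54%, and the middle eight tenths run from 53% to 55%: this step lies at the upper edge of that span, within a point of its end. These steps split at their median reaction energy, -9.5 kcal/mol: the more downhill half has its saddle points at a median of 54%, the other half at 54%: within a point of each other: in this class the two halves do not part; this step is of the less downhill half. Three classes, computed alike and ordered by their median reaction energies, each with that median and, behind it, the median of how far the bonds have come at its saddle points: 231 steps of the kind a diimide reduction of an alkene: -71.4 kcal/mol, 21%; this step's own class, 246 steps: -9.5 kcal/mol, 54%; 184 steps of the kind a [1,5]-sigmatropic shift of an acyl group around a cyclopentadiene ring: -2.7 kcal/mol, 49%. In 0 of every 100 steps of this step's class the bond that stands in C9-C8's place is further along at the saddle point than the one in C7-O1's, in 100 the other way round; in 0 the two are level or no call can be made; in this step C7-O1 is the further along. A next step of this step's class has one point to allow for around the class's median: eight of ten or more of its steps keep within that. On the same geometries the more reliable ωB97M-V/def2-TZVP gives this step a barrier of 39.5 kcal/mol.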